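Let's begin with what the forecaster could see, and what it could not. It had the structures, the list of bonds that change, the level, the medium and the question asked of it. It had no number from the calculation: no energy, no length, no charge. So look at what it looked at.

Here is the reaction as drawn, with the reacting atoms labelled: `N#CC[C:6](CC#N)=[S+:4][O-:8].FC(F)(F)[C:7]#[C:2]C(F)(F)F>>N#CC[C:6]1(CC#N)[S:4][O:8][C:2](C(F)(F)F)=[C:7]1C(F)(F)F`. As drawn, from left to right, this step is a 1,3-dipolar cycloaddition of a sulfine (a thiocarbonyl oxide) to an alkyne. Partner A is `N#CC[C:6](CC#N)=[S+:4][O-:8]`, which bears S4, C6 and O8, and partner B is `FC(F)(F)[C:7]#[C:2]C(F)(F)F`, which bears C2 and C7.

Read the drawing with me. In partner A, C6 carries two cyanomethyl groups and is double-bonded to S4. S4 is bonded to O8, and the drawing puts the formal positive charge on S4 and the formal negative charge on O8. In partner B, C2 and C7 are joined by a triple bond, and each of them bears a trifluoromethyl group. What must happen to reach the product? C6-C7 forms and O8-C2 forms, so a five-membered ring closes through C6, S4, O8, C2 and C7. C6-S4 drops to a single bond, and the C7-C2 triple bond is drawn as the ring double bond of the product.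

What would you conclude from that, with nothing else to go on? The forecaster reasoned that the two trifluoromethyl groups made the alkyne a good acceptor. It reasoned that the carbon end of the sulfine had the larger nucleophilic coefficient, and that the cyanomethyl groups on C6 would pull some density away without reversing this. The forecaster expected C6-C7 to be more advanced at the transition state than O8-C2, and it thought the carbon-oxygen bond the weaker one in the making. C6-C7 should therefore be the shorter of the two forming bonds at the saddle point. The forecaster pictured a central transition state, because the alkyne would have to bend at both carbons and the ring would be only partly closed. Then the height. The forecaster reasoned that a reactive dipole and an activated alkyne would give a moderate electronic barrier, and it reasoned that joining two molecules would add a large entropy cost to the free-energy barrier.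

Now to the calculation. The level is ωB97M-V/def2-TZVP//B3LYP-D3(BJ)/def2-SVP in the gas phase and the energies are given in free energy (low modes after Grimme, 1 M), unless something else is named; a barrier is counted from the separated molecules. By bond order is meant the Wiberg bond order in the IAO basis, by charge the IAO charge, at B3LYP-D3(BJ)/def2-SVP.

The search ends at a saddle point with a single imaginary frequency of 344i cm-1, and the path has a single stage. How long are the forming bonds there? The optimised structure has C6-C7 at 2.37 Å at the transition state. The forecast of 2.20 Å for C6-C7 is 0.17 Å shorter than the calculated value. And on the oxygen side? The same structure has O8-C2 at 2.03 Å. The forecast of 2.40 Å for O8-C2 is 0.37 Å longer than the calculated value. The forecast that C6-C7 would be the shorter forming bond does not hold. For comparison, the finished ring has C6-C7 at 1.53 Å at the product end of the path and O8-C2 at 1.33 Å.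

What do the bond orders say? The saddle point carries C6-C7 with a bond order of 0.27 at the transition state and O8-C2 with a bond order of 0.33. By these bond orders, the forecast that C6-C7 would be more advanced than O8-C2 does not hold. Of the bonds already present in the partners, the same structure has C6-S4 with a bond order of 1.37, C7-C2 with a bond order of 2.42 and S4-O8 with a bond order of 1.16. Counted over the whole path, C6-C7 has made 27% of its change in bond order, and O8-C2 has made 29% of its change in bond order. The two forming bonds have made 28% of their change in bond order on average, and the calculation reports a synchronicity of 0.97 at the transition state. So where on the path does the saddle point sit? The blind forecast that the transition state would be central does not hold: the transition state is early.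

Which way does charge move between the partners? Partner A has given up 0.09 e of charge at the transition state, and partner B has taken up 0.09 e of charge at the transition state. Set beside that are the frontier orbitals of the separate partners. The gap from the HOMO of partner A to the LUMO of partner B at B3LYP-D3(BJ)/def2-SVP, 6.3 eV, is smaller than the gap from the HOMO of partner B to the LUMO of partner A at B3LYP-D3(BJ)/def2-SVP, 6.6 eV. Now take one atom: the path starts from O8 with a charge of -0.78 e at the reactant end of the path and passes through O8 with a charge of -0.65 e at the transition state.

What does it cost to bring the partners into this shape? The electronic distortion energy of partner A at B3LYP-D3(BJ)/def2-SVP in the gas phase, 13.7 kcal/mol, is larger than that of partner B, 12.4 kcal/mol. Against that distortion stands an electronic interaction energy of -19.8 kcal/mol between the two distorted partners at the transition state at B3LYP-D3(BJ)/def2-SVP in the gas phase.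

How high is the pass, then? The first figure for the climb is a barrier in electronic energy above the separated molecules at B3LYP-D3(BJ)/def2-SVP in the gas phase that comes to 6.4 kcal/mol. For the step as a whole, the calculation gives a -40.0 kcal/mol reaction energy in free energy (low modes after Grimme, 1 M) between the separate, relaxed molecules of the two sides at ωB97M-V/def2-TZVP//B3LYP-D3(BJ)/def2-SVP in the gas phase. Last comes the free-energy barrier itself. How high is it? On the geometries optimised at B3LYP-D3(BJ)/def2-SVP, the saddle point's and those of the minima on both sides, the barrier in free energy (low modes after Grimme, 1 M) above the separated molecules in the gas phase comes to 19.7 kcal/mol at B3LYP-D3(BJ)/def2-SVP, 30.3 kcal/mol at B3LYP-D3(BJ)/def2-TZVP, 29.5 kcal/mol at PBE0-D3(BJ)/def2-TZVP, 28.3 kcal/mol at ωB97X-D/6-311+G(d,p) and 30.7 kcal/mol at ωB97M-V/def2-TZVP. The blind forecast of 24.0 kcal/mol for the barrier in free energy (low modes after Grimme, 1 M) above the separated molecules at ωB97M-V/def2-TZVP//B3LYP-D3(BJ)/def2-SVP in the gas phase lies 6.7 kcal/mol under the calculated value.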